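How high is the barrier for this step, `c1c(cc(O)c(c1)C(=O)NC[C@@H](C)/N=C/c1[c:1]([cH:5][cH:8]c(c1)Cl)O)C.[CH3:6]>>c1cc(C)cc(c1C(NC[C@H](/N=C/C1=CC(=[CH:8][C@H:5]([C:1]1O)[CH3:6])Cl)C)=O)O`, and how long is C5-C6 in the transition state?

From these structures alone, the forecaster reasoned that the methyl radical would add at C5 and give a ring radical with its spin spread over C1, C8 and the carbon para to C5. It thought the methyl radical reactive but weakly polarised. It expected the new bond to offset the lost ring stabilisation, and it expected the electronic climb to stay small. The forecaster judged that the hydroxyl lone pair on C1 could stabilise the developing radical slightly. The forecaster argued that the imine should offer little delocalisation, and that it should still make the ring somewhat electron-poor. That should suit a slightly nucleophilic methyl radical, the forecaster reasoned. It assumed the chlorine would have only a small inductive effect. It reasoned that C5 would be open to attack because it bears only hydrogen. The forecaster concluded that these effects should put the electronic barrier slightly under that of plain benzene. It expected a clear free-energy cost on top because two separate species combine into one and lose translational and rotational entropy. The forecaster reasoned that an exothermic addition should have an early transition state, and it expected a long forming C5-C6 bond.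

Now let us set the calculation beside that reasoning, one item after the other. One convention comes first: the measure is gas-phase free energy (low modes treated after Grimme, at 298 K and 1 atm), from the isolated molecules. OrbMol v2 (a neural network potential) yielded both geometries and energies. The drawing shows an attack of a small carbon radical on a ring carbon of a six-membered aromatic ring.

Begin with the height of the climb, since that was your first question. The computation gives a 19.4 kcal/mol barrier. The blind forecast of 15.0 kcal/mol for the barrier turned out 4.4 kcal/mol too low. Next comes a -3.8 kcal/mol reaction energy between the separate, relaxed molecules of both sides. The path was followed from a single starting conformer.

Now look at the atoms themselves. In the drawn product C5 carries the new methyl group and a hydrogen; C5-C6 forms, and C5-C1 and C8-C5 each drop to a single bond. Take the two ring bonds picture by picture. The reactant shows a C5-C1 separation of 1.39 Å at the reactant end of the path and C8-C5 measuring 1.38 Å at the path's start. The saddle point shows C5-C1 of length 1.42 Å in the transition structure and C8-C5 measuring 1.41 Å at the transition state. The product shows a C5-C1 distance of 1.50 Å in the path's last minimum and C8-C5 measuring 1.50 Å at the product end.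

That leaves the new bond, your second question. The optimised product has C5-C6 of length 1.55 Å at the path's product end, and the saddle point has a C5-C6 distance of 2.19 Å at the transition state. The guess of 2.30 Å for C5-C6 proved 0.11 Å too long. The potential aims to copy ωB97M-V/def2-TZVPD. A fit to DFT on similar steps raised the energy of the separated reactants by four tenths of a kcal/mol.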